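Student: In this step, which atoms change their bonds, and what is attached to them?

Tutor: Read the groups off the drawing: `[CH3:1][OH:4].CCC/[N:8]=[CH:5]/c1ccccc1>>[CH2:1]=[O:4].CCC[NH:8][CH2:5]c1ccccc1`. The step drawn here, read from left to right, is an uncatalysed transfer of two hydrogens from an alcohol to an imine. The alcohol is methanol, `[CH3:1][OH:4]`. Its carbon, C1, carries three hydrogens, one of them H1, and its oxygen, O4, carries H4. In the imine, `CCC/[N:8]=[CH:5]/c1ccccc1`, C5 and N8 share the double bond. C5 bears a phenyl ring and one hydrogen, and N8 bears a propyl chain. Now follow the two named hydrogens. H1 passes from C1 to C5: H1-C1 breaks and H1-C5 forms. H4 passes from O4 to N8: O4-H4 breaks and H4-N8 forms. On the methanol side, C1-O4 rises to a double bond, and the molecule that results is formaldehyde, `C=O`. On the imine side, C5-N8 drops to a single bond. The amine that results is `CCC[NH:8][CH2:5]c1ccccc1`, with two hydrogens on C5 and one on N8. The zero of every barrier is the separated molecules; the barriers told here are electronic energies, all at B3LYP-D3(BJ)/def2-SVP; every structure stays as optimised in the gas phase; a solvent model changes the energy alone. This step's barrier is 20.5 kcal/mol in the gas phase and 21.1 kcal/mol in a conductor-like polarizable continuum model of toluene; the shift with the change of medium is +0.6 kcal/mol. Across the 167 steps counted in this class, the median shift of the barrier is +0.8 kcal/mol; eight of ten lie between +0.4 kcal/mol and +1.1 kcal/mol; this step belongs to those counted and lies within that span. With a further step of the class in view, to get the barrier in the conductor-like model of toluene, add 0.8 kcal/mol to the one in the gas phase; the margin that goes with the estimate is 0.4 kcal/mol (so far does the span reach from its median); the margin tells how well the one medium's barrier can stand in for the other's, nothing on the continuum model's accuracy. Worked through for this step, 20.5 kcal/mol plus 0.8 kcal/mol equals 21.3 kcal/mol; in the conductor-like model of toluene the calculation finds 21.1 kcal/mol, and that leaves 0.2 kcal/mol, inside the margin; with nothing added the gap would be 0.6 kcal/mol. On the same geometries the more reliable ωB97M-V/def2-TZVP gives this step a gas-phase barrier of 30.8 kcal/mol.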